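The forecaster could see the two structures, the bonds that change, the level and the medium. It could see no number of the calculation. Partner A is `O=[C:6]=[CH:8]F`, which bears C6 and C8, and partner B is `CC(C)OC[CH:9]=[O:3]`, which bears O3 and C9. In the drawing, C8 carries the fluorine and C9 carries the isopropoxymethyl group. C8-C9 and C6-O3 form. The drawn product holds a four-membered ring with one oxygen in it.

Which atoms would lead the way? The forecaster reasoned that O3 would be the nucleophilic end and that C6 would be the most electrophilic site. It concluded that C6-O3 would form well ahead of C8-C9. The forecaster expected the fluorine on C8 to make C6 more electrophilic and to cheapen that bond formation. It also thought the fluorine would make C8 a weaker partner for C9.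

What would that mean for the barrier? The isopropoxymethyl group was mistakenly thought to be a mild donor through its oxygen, which in fact is separated from C9 by a saturated carbon and withdraws electrons inductively. On that mistaken premise, the forecaster expected little activation of C9 from that group. It judged that an unactivated aldehyde carbonyl would give a modest push from oxygen without a Lewis acid. It expected the barrier to stay in the range of thermal cycloadditions between such partners.

And what would the saddle point look like? The forecaster pictured C6-O3 as close to a stretched single bond and C8-C9 as still long. It reasoned that one bond well advanced and one barely begun would average out to an intermediate degree of advancement. The forecaster concluded that the transition state would be central.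

Now the calculation takes these questions one at a time. What shape does the path have? The path runs in one stage.

The two new bonds are the natural place to begin. For the carbon-carbon bond, the optimised structure has C8-C9 measuring 2.47 Å at the transition state. The forecast of 2.35 Å for C8-C9 is 0.12 Å shorter than the calculated value and counts as a hit. For the carbon-oxygen bond, the same structure has C6-O3 measuring 1.76 Å. The forecast of 1.80 Å for C6-O3 is 0.04 Å longer than the calculated value and counts as a hit. The finished ring has C8-C9 measuring 1.54 Å at the product end of the path and C6-O3 measuring 1.37 Å.

How high is the climb, and what is it made of? The level is ωB97M-V/def2-TZVP//B3LYP-D3(BJ)/def2-SVP in the gas phase and the energies are given in electronic energy with zero-point energy, unless something else is named; a barrier is counted from the complex of the two partners. The partners must take on their transition-state shapes, and they interact once they have them. The 17.0 kcal/mol of electronic energy to distort partner A, the 3.8 kcal/mol of electronic energy to distort partner B and the electronic interaction energy of -14.0 kcal/mol between them add up to the barrier of 6.8 kcal/mol in electronic energy above the separated molecules at B3LYP-D3(BJ)/def2-SVP in the gas phase. Where does the path end? The ring closure comes with a reaction energy in electronic energy with zero-point energy between the minima at the two ends of the path at ωB97M-V/def2-TZVP//B3LYP-D3(BJ)/def2-SVP in the gas phase that comes to -34.9 kcal/mol. Back at the saddle point, the climb comes out as a barrier of 17.5 kcal/mol in electronic energy with zero-point energy above the complex of the two partners at ωB97M-V/def2-TZVP//B3LYP-D3(BJ)/def2-SVP in the gas phase. The blind forecast of 28.0 kcal/mol for the barrier in electronic energy with zero-point energy above the complex of the two partners at ωB97M-V/def2-TZVP//B3LYP-D3(BJ)/def2-SVP in the gas phase lies 10.5 kcal/mol over the calculated value.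

The partners also bring their frontier orbitals to the encounter. Which pair lies closer in energy? The gap from the HOMO of partner B to the LUMO of partner A at B3LYP-D3(BJ)/def2-SVP, 4.6 eV, is smaller than the gap from the HOMO of partner A to the LUMO of partner B at B3LYP-D3(BJ)/def2-SVP, 5.6 eV.

Next comes the state of the bonds and of the charge at the saddle point. The charges are IAO charges and the bond orders are of Wiberg's kind, in the IAO basis, at B3LYP-D3(BJ)/def2-SVP. Does charge pass between the partners? Partner A has taken up 0.08 e of charge at the transition state, and partner B has given up 0.08 e of charge at the transition state.

What remains is the look of the transition state. The forming bonds show a bond order of 0.23 for C8-C9 at the transition state and a bond order of 0.44 for C6-O3. The two bonds drawn double in the partners carry a bond order of 1.38 for C8-C6 and a bond order of 1.49 for C9-O3. C8-C9 has covered 23% of the way to its product bond order, and C6-O3 has covered 40% of the way to its product bond order. On average the two forming bonds stand at 32% of their change in bond order. The computed structure also has a synchronicity of 0.74 at the transition state. The blind forecast that the transition state would be central does not hold: the saddle point is early.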